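Which bonds are made and broken in the step `COC[S:3]C.C[C:7](=[O:2])[O:6][OH:9]>>COC[S@@:3](C)=[O:9].C[C:7]([OH:2])=[O:6]`, and how large is its barrier? As drawn, from left to right, this step is an oxidation of a sulfide or thiophene at sulfur by a peracid.

S3-O9 and H9-O2 have to be made; O9-H9 and O9-O6 have to be broken, and the bonds O6-C7 and C7-O2 change their order. The sulfide `COC[S:3]C` is an open chain with no ring. Its reacting atom S3 is divalent and bears two carbon groups: a methyl group and a methoxymethyl group, whose ether oxygen is separated from S3 by one methylene carbon. That ether oxygen carries no label, and none of its bonds changes. The peracid `C[C:7](=[O:2])[O:6][OH:9]` is peracetic acid, also an open chain. Its carbonyl carbon C7 bears a methyl group, the doubly bonded O2 and the singly bonded O6. O6 is joined to O9, the terminal oxygen of the peroxide chain, and O9 carries H9. Every atom on both sides is drawn without a formal charge.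

O9 is the atom handed over to sulfur, and H9 passes from O9 to O2, the carbonyl oxygen of the peracid. O6-C7 rises to a double bond and C7-O2 drops to a single bond. The products are two neutral molecules. In the sulfoxide, S3 now bears O9 through a bond drawn double, beside its two carbon groups, and the structure is drawn with a defined configuration at S3. In acetic acid, O2 is now the hydroxyl oxygen.

Geometries from B3LYP-D3(BJ)/def2-SVP; on them electronic energies in the gas phase, barriers from the separated molecules. The barrier of this step: 9.6 kcal/mol at B3LYP/def2-SVP; 5.7 kcal/mol at B3LYP-D3(BJ)/def2-SVP; the move, -3.9 kcal/mol. For that change the class's median is -3.8 kcal/mol over 56 steps computed alike; eight of ten lie between -5.6 kcal/mol and -3.2 kcal/mol; this step lies inside that span. In eight of ten or more of these steps the class's median, added to the barrier at B3LYP/def2-SVP, gave the barrier at B3LYP-D3(BJ)/def2-SVP to within 1.8 kcal/mol: on a next step of the class computed alike allow for that much. For this step too the sum came within the allowance: 5.8 kcal/mol, 0.1 kcal/mol from its barrier at B3LYP-D3(BJ)/def2-SVP.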